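`C[c:5]1[c:7](N)[cH:1][nH][c:4]1O`

Three groups sit on the reacting carbons as drawn: a hydroxyl on C4, a methyl on C5 and an amino group on C7, while C1 carries a hydrogen. The reaction is `C[c:5]1[c:7](N)[cH:1][nH][c:4]1O>>C[C:5]1=[C:7](N)[CH:1]2N[C:4]12O`. This step is classed by the bonds that change in it: a carbon-carbon bond forms, an aromatic carbon-carbon bond becomes a double bond, two aromatic carbon-carbon bonds become single bonds and two aromatic carbon-nitrogen bonds become single bonds; the other members are steps that start from one molecule, taken from two public data sets and computed anew, that share this pattern. Membership goes by the changing bonds and by which of them share an atom, not by what else the molecule bears; the largest member has 9 non-hydrogen atoms.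

The reactant, `C[c:5]1[c:7](N)[cH:1][nH][c:4]1O`, is a pyrrole, a five-membered aromatic ring of four carbons and one nitrogen, and that nitrogen bears a hydrogen. C1 and C4 are the two ring carbons joined to the nitrogen, and in the reactant they have no bond to each other; C5 and C7 complete the ring on the other side. The new bond of the step joins these two carbons: C4-C1 forms. C4-C5 drops to a single bond and C7-C1 drops to a single bond, while C7-C5 rises to a double bond. The product, `C[C:5]1=[C:7](N)[CH:1]2N[C:4]12O`, is a fused bicycle with C4-C1 as the shared edge: a three-membered ring of C1, C4 and the nitrogen, and a four-membered ring of C1, C4, C5 and C7. The double bond in that four-membered ring carries the methyl at C5 and the amino group at C7. C4 now has four single bonds, to the hydroxyl oxygen, the nitrogen, C5 and C1, and C1 has four as well, to its hydrogen, the nitrogen, C7 and C4.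

Counted from the minimum at the reactant end of the path: electronic energies, gas phase, geometries from B3LYP-D3(BJ)/def2-SVP throughout. The barrier of this step: 84.5 kcal/mol at B3LYP-D3(BJ)/def2-SVP; 81.7 kcal/mol at ωB97M-V/def2-TZVP; the move, -2.8 kcal/mol. For that change the class's median is -2.7 kcal/mol over 60 steps computed alike; eight of ten lie between -3.5 kcal/mol and -1.8 kcal/mol; this step lies inside that span. With the median of the class added, the barrier at B3LYP-D3(BJ)/def2-SVP met the one at ωB97M-V/def2-TZVP within 0.9 kcal/mol in eight of ten or more of the counted steps; the same sum and allowance serve for a next step computed alike. Taken as it is, this step's barrier at B3LYP-D3(BJ)/def2-SVP misses the one at ωB97M-V/def2-TZVP by 2.8 kcal/mol; once the median is added the distance is 0.1 kcal/mol (the sum: 81.8 kcal/mol): within the allowance. This step is one of the 60 steps counted.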